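The question: which bonds change in the step `C#CC(C)(O)[C:6](C)([OH:2])[CH2:7]C>>C#CC(C)(O)[C:6](C)=[O:2].C[CH3:7]`, and how high is its barrier? C6 carries four neighbours and no hydrogen: the hydroxyl oxygen O2, a methyl group, an ethyl group bound through its methylene carbon C7, and a neighbouring carbon. H2 is the hydrogen on O2. The neighbouring carbon bears a second hydroxyl group, a methyl group and an ethynyl group, and it has no hydrogen of its own either. Its class: steps of two public data sets, computed anew, in which bonds between the same elements form, break and change their order in the same pattern.

The reactant is one neutral molecule, a diol with its two hydroxyl groups on adjacent carbons and a terminal alkyne on the carbon beside C6. No charge is drawn on any species, and none of them contains a ring as drawn. The step takes this one molecule apart into two. Four bonds change: one forms, two break, and one changes its order. C6-C7 breaks, and the ethyl group parts from C6. O2-H2 breaks, and C7-H2 forms, a new carbon-hydrogen bond on the methylene carbon. At the saddle point C6, O2, H2 and C7 form a ring of four atoms. C6-O2 rises to a double bond. The products are the ketone `C#CC(C)(O)[C:6](C)=[O:2]`, in which C6 now bears a doubly bonded O2, and ethane, `C[CH3:7]`, in which C7 now bears the former H2. The second hydroxyl group, the ethynyl group and the methyl groups keep the bonds they have in the diol.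

The geometries come from B3LYP-D3(BJ)/def2-SVP; the barriers, electronic energies in the gas phase, count from the minimum at the reactant end of the path. This step's barrier reads 83.0 kcal/mol at M06-2X/def2-TZVP and 83.0 kcal/mol at ωB97M-V/def2-TZVP, a move by 0.0 kcal/mol. That move has a median of -0.3 kcal/mol in its class (194 steps computed alike) and runs from -1.2 kcal/mol to 0.0 kcal/mol in eight of ten: this step lies at the upper edge of that span. The class's median move, -0.3 kcal/mol, is small: what counts on a next step of this class computed alike is the allowance: the barrier at M06-2X/def2-TZVP with the median added came within 0.9 kcal/mol of the barrier at ωB97M-V/def2-TZVP in eight of ten or more of these steps. For this step too the sum came within the allowance: 82.7 kcal/mol, 0.3 kcal/mol from its barrier at ωB97M-V/def2-TZVP; with nothing added the two barriers lie 0.0 kcal/mol apart; this step is itself among the 194 steps counted.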